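Start with what you can read straight off the drawing of `C[N:9]([CH2:3][CH:4]=[CH2:1])[C:5](CC#N)=[CH2:7]`. N9 carries three groups: a methyl group, the allyl chain C3, C4, C1, and the vinylic carbon C5. C5 in turn holds the terminal methylene C7 through a double bond and a side chain made of a methylene group and a cyano group. Now look at `C/[N:9]=[C:5](/CC#N)[CH2:7][CH2:1][CH:4]=[CH2:3]`. What has happened? The allyl chain has left nitrogen and sits on C7, attached through its other end.

Let us go through the bonds one at a time. C7-C1 forms. N9-C3 breaks. C5-N9 rises to a double bond, and C3-C4 rises to a double bond as well. C7-C5 drops to a single bond, and C4-C1 drops to a single bond. One bond forms, one breaks, and four change their order, all in the same step.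

How are the reacting atoms arranged at the saddle point? They form a ring of six atoms, N9, C3, C4, C1, C7 and C5, and the shape of that ring is a boat. The methyl group on N9 and the cyanomethyl chain on C5 stay attached to the ring atoms as they were.

Now the questions that you cannot settle from a drawing. How high is the barrier of this step? How does the product lie against the reactant? And what does each further level give for the very same structures? Before any energy you need the convention: the level is B3LYP-D3(BJ)/def2-SVP in the gas phase and the energies are given in electronic energy, unless something else is named; a barrier is counted from the reactant at its lowest located minimum. Every other level is a single point on the saddle point and the minima found at that level.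

For the barrier, keeping the structures of the saddle point and of the minima on both sides as B3LYP-D3(BJ)/def2-SVP gave them, the barrier in electronic energy above the reactant at its lowest located minimum in the gas phase is 39.7 kcal/mol at B3LYP-D3(BJ)/def2-SVP, 36.5 kcal/mol at B3LYP-D3(BJ)/6-31G(d), 43.9 kcal/mol at M06-2X/6-31G(d), 44.5 kcal/mol at M06-2X/def2-TZVP and 45.3 kcal/mol at ωB97X-D/def2-TZVP.

Next, the two sides of the reaction. At the geometry's own level the calculation finds a reaction energy in electronic energy between the separate, relaxed molecules of the two sides at B3LYP-D3(BJ)/def2-SVP in the gas phase that comes to -6.7 kcal/mol. With the other basis set you get a reaction energy in electronic energy between the separate, relaxed molecules of the two sides at B3LYP-D3(BJ)/6-31G(d)//B3LYP-D3(BJ)/def2-SVP in the gas phase that comes to -9.8 kcal/mol. The third level in our order returns a reaction energy in electronic energy between the separate, relaxed molecules of the two sides at M06-2X/6-31G(d)//B3LYP-D3(BJ)/def2-SVP in the gas phase that comes to -8.0 kcal/mol. Then comes a reaction energy in electronic energy between the separate, relaxed molecules of the two sides at M06-2X/def2-TZVP//B3LYP-D3(BJ)/def2-SVP in the gas phase that comes to -6.2 kcal/mol. The list closes with a reaction energy in electronic energy between the separate, relaxed molecules of the two sides at ωB97X-D/def2-TZVP//B3LYP-D3(BJ)/def2-SVP in the gas phase that comes to -8.7 kcal/mol.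

What is left? The shifts of the barrier against the geometry's own level, in the same order of levels. In electronic energy in the gas phase, the change from B3LYP-D3(BJ)/def2-SVP to B3LYP-D3(BJ)/6-31G(d)//B3LYP-D3(BJ)/def2-SVP lowers the barrier, counted from the reactant at its lowest located minimum, by 3.2 kcal/mol. In electronic energy in the gas phase, the change from B3LYP-D3(BJ)/def2-SVP to M06-2X/6-31G(d)//B3LYP-D3(BJ)/def2-SVP raises the barrier, counted from the reactant at its lowest located minimum, by 4.3 kcal/mol. In electronic energy in the gas phase, the change from B3LYP-D3(BJ)/def2-SVP to M06-2X/def2-TZVP//B3LYP-D3(BJ)/def2-SVP raises the barrier, counted from the reactant at its lowest located minimum, by 4.8 kcal/mol. In electronic energy in the gas phase, the change from B3LYP-D3(BJ)/def2-SVP to ωB97X-D/def2-TZVP//B3LYP-D3(BJ)/def2-SVP raises the barrier, counted from the reactant at its lowest located minimum, by 5.7 kcal/mol.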